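`CO[C@@H]1[C@@H]([N+](=O)[O-])[C@@H:2]2[C:9](=O)[O:1][C@H:5]1[CH:4]=[CH:6]2`

The bonds to settle are C2-C9 and C5-O1, in the step `CO[C@@H]1[C@@H]([N+](=O)[O-])[C@@H:2]2[C:9](=O)[O:1][C@H:5]1[CH:4]=[CH:6]2>>O=[C:9]=[O:1].CO[C@@H]1[C@@H]([N+](=O)[O-])[CH:2]=[CH:6][CH:4]=[CH:5]1`: both break, and no pair of atoms that stood apart becomes bonded. The reactant holds a six-membered carbon ring with one carbon-carbon double bond, and with a methoxy group and a nitro group on two neighbouring ring carbons. C4 and C6 carry that double bond. C6 is joined to C2, and C4 to C5. The nitro-bearing carbon stands next to C2, and the methoxy-bearing carbon next to C5. C2 also bears C9, a carbonyl carbon, and C9 is tied through the ester oxygen O1 to C5, a two-atom link across the ring. Each of C2 and C5 has one hydrogen. The link leaves as carbon dioxide, in which O1-C9 rises to a double bond. In the ring left behind, C2-C6 and C4-C5 rise to double bonds, and C6-C4 drops to a single bond. Of this reaction's class 42 reactions are computed by us and summarised on a card (the numbers of one class's reactions, counted together); each is, as drawn, a retro-Diels-Alder loss of carbon dioxide from the bicyclic adduct of a 2-pyrone and an alkene; these reactions all start from the adduct of a 2-pyrone and an (E)-1,2-disubstituted alkene. The level is ωB97M-V/def2-TZVP//B3LYP-D3(BJ)/def2-SVP in the gas phase, the energies are electronic, and a barrier counts from the minimum at the reactant end of the path. The card's barriers have a median of 38.3 kcal/mol; eight of ten lie between 35.5 kcal/mol and 39.2 kcal/mol. Estimating each member by the median of all the others gives a mean absolute error of 1.2 kcal/mol, and 76% of the members come out within two kcal/mol. Left out in its turn, this reaction is given 38.3 kcal/mol. The barrier that the calculation finds for this reaction is 40.5 kcal/mol. Held against the range that eight in ten of the card's barriers fill, this barrier lies over its upper end. The estimate stands 2.2 kcal/mol too low, which is larger than the 1.2 kcal/mol that the card errs by on the mean. At the saddle point, C2-C9 spans 1.77 Å to 1.89 Å over the card's middle eight tenths, is estimated at 1.79 Å and calculated at 1.84 Å; C5-O1 spans 2.08 Å to 2.22 Å over the card's middle eight tenths, is estimated at 2.18 Å and calculated at 2.15 Å.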